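On the board we have `COC(=O)[C:6]1=[C:5](c2cccc(F)c2)[C@@H:2]2O[C@H:1]1[CH:8]=[CH:7]2>>COC(=O)[c:6]1[c:5](-c2cccc(F)c2)[cH:2]o[cH:1]1.[CH:7]#[CH:8]`, and the bonds to name are C2-C7 and C1-C8, which break. Nothing new forms between atoms that start apart. C8-C7 rises to a triple bond and leaves as the alkyne. Around the ring, C2-C5 and C6-C1 rise to double bonds, and C5-C6 drops to a single bond. C6 carries the ester group, C5 carries the fluorophenyl group, and the oxygen bridge stays on C1 and C2 throughout. As drawn, from left to right, this step is a retro-Diels-Alder loss of an alkyne from a 7-oxanorbornadiene to a furan.

Let us put the open questions up here. How high is the saddle point of this step? From which point on the energy surface do we count it? What becomes of the number when we keep the same geometries and change the level? And what happens once a continuum solvent surrounds the molecule? What follows is electronic energy at ωB97M-V/def2-TZVP on geometries from B3LYP-D3(BJ)/def2-SVP in the gas phase wherever nothing else is named, with each barrier counted from the reactant at its lowest located minimum. For our saddle point, the calculation gives a barrier in electronic energy above the reactant at its lowest located minimum at ωB97M-V/def2-TZVP//B3LYP-D3(BJ)/def2-SVP in the gas phase that comes to 42.5 kcal/mol.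

So where does the count begin? One molecule goes in here, which leaves us looking at that molecule's own minima. The minimum at the reactant end of the path is a starting point of its own, and from there we have a barrier in electronic energy above the minimum at the reactant end of the path at ωB97M-V/def2-TZVP//B3LYP-D3(BJ)/def2-SVP in the gas phase that comes to 41.5 kcal/mol.

Next we leave the geometries alone and swap the level: the barrier in electronic energy above the reactant at its lowest located minimum in the gas phase, always with the saddle point and the minima on both sides as optimised at B3LYP-D3(BJ)/def2-SVP, comes to 40.1 kcal/mol at B3LYP-D3(BJ)/def2-SVP, 45.5 kcal/mol at PBE0-D3(BJ)/def2-SVP, 43.6 kcal/mol at PBE0-D3(BJ)/def2-TZVP, 45.6 kcal/mol at ωB97X-D/def2-SVP and 42.5 kcal/mol at ωB97M-V/def2-TZVP. Now we hold each of these against the level that made the geometries. For the first comparison, going from B3LYP-D3(BJ)/def2-SVP to PBE0-D3(BJ)/def2-SVP//B3LYP-D3(BJ)/def2-SVP, in electronic energy in the gas phase, raises the barrier, counted from the reactant at its lowest located minimum, by 5.4 kcal/mol. With the same reference, going from B3LYP-D3(BJ)/def2-SVP to PBE0-D3(BJ)/def2-TZVP//B3LYP-D3(BJ)/def2-SVP, in electronic energy in the gas phase, raises the barrier, counted from the reactant at its lowest located minimum, by 3.4 kcal/mol. And once again from that reference, going from B3LYP-D3(BJ)/def2-SVP to ωB97X-D/def2-SVP//B3LYP-D3(BJ)/def2-SVP, in electronic energy in the gas phase, raises the barrier, counted from the reactant at its lowest located minimum, by 5.5 kcal/mol.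

Last we bring in the continuum models, two for each of two solvents. Taking the first solvent, going from the gas phase to a conductor-like polarizable continuum model of acetonitrile at B3LYP-D3(BJ)/def2-SVP, in electronic energy, moves the barrier, counted from the reactant at its lowest located minimum, by 0.4 kcal/mol, which counts as about the same, and going from the gas phase to the SMD (solvation model based on density) continuum model of acetonitrile at B3LYP-D3(BJ)/def2-SVP, in electronic energy, moves the barrier, counted from the reactant at its lowest located minimum, by 0.8 kcal/mol, which counts as about the same. Turning to the second solvent, going from the gas phase to a conductor-like polarizable continuum model of toluene at B3LYP-D3(BJ)/def2-SVP, in electronic energy, moves the barrier, counted from the reactant at its lowest located minimum, by 0.3 kcal/mol, which counts as about the same, and going from the gas phase to the SMD (solvation model based on density) continuum model of toluene at B3LYP-D3(BJ)/def2-SVP, in electronic energy, raises the barrier, counted from the reactant at its lowest located minimum, by 1.2 kcal/mol.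

Where does the step lead? The calculation finds a 13.5 kcal/mol reaction energy in electronic energy between the minima at the two ends of the path at ωB97M-V/def2-TZVP//B3LYP-D3(BJ)/def2-SVP in the gas phase. We also have an 11.6 kcal/mol reaction energy in electronic energy between the minima at the two ends of the path at B3LYP-D3(BJ)/def2-SVP in the gas phase.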